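How high is the barrier that holds this molecule's saturated ring in its starting shape? I began with the drawing.

`o1ccc(c1C)-c1n(Cc2ccco2)c(SCC([N:4]([C@@H:2]2[CH2:7][NH:6][CH2:1][CH2:5][NH:3]2)c2cc(cc(c2)C)C)=O)nn1`

The part that moves is the ring C2-C7-N6-C1-C5-N3, which closes through a bond from N3 back to C2. No bond forms or breaks: this is a piperazine ring moving out of its chair. The ring holds N3 and N6 as secondary amines, with H3 on N3 and H6 on N6. C1, C5 and C7 are methylene carbons, each carrying hydrogens alone. All the decoration hangs from C2, the ring's single stereocentre, through the bond C2-N4.

N4 is an amide nitrogen. Besides C2, it carries a dimethylphenyl group and an acyl chain. From the carbonyl, that chain passes through a methylene and a sulfur to a triazole ring, which bears a methylfuran and a furan-ylmethyl group. Behind structures and energies stands the neural network potential OrbMol v2.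

The drawing leaves several questions open. Which chair does the ring start from, and where does it go from there? Does the large group on C2 stay put while the ring moves? How deep is the ring's pucker at each stage? Does either ring nitrogen change its shape along the way?

The chair is the one in which N4 on C2 is equatorial, H6 on N6 is axial and H3 on N3 is equatorial. A chair lies at the start and a twist-boat at the end. The group joined through N4-C2 turns as well. In the chair the ring's puckering amplitude is 0.56 Å, at the top 0.51 Å, in the twist-boat 0.69 Å.

Now for the ring nitrogens. N3 is bonded directly to C2, while N6 reaches C2 through C7. The sum of the three bond angles at N3 moves from about 330° through 348° at the top to about 335°. The angle sum at N6 reads 330° at the top, against about 330° in the chair and about 330° in the twist-boat.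

The potential stands in for ωB97M-V in def2-TZVPD. That brings us back to the opening question.

Gas-phase electronic energy is meant, measured from the starting form. The ring has to clear a barrier of 8.5 kcal/mol. The path was followed from one initial conformer. The second minimum sits 5.0 kcal/mol above the first. The twist-boat holds on with 3.5 kcal/mol for the reverse step. The inverted chair lies beyond this step and was left out.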